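The bonds to be made and broken stand in the drawn reaction `Cl[C:7]#[N+:5][O-:2].O=C1C=CC(=O)[CH:4]=[C:9]1F>>O=C1C=CC(=O)[C@H:4]2[C:7](Cl)=[N:5][O:2][C@@:9]12F`. Two bonds have to be made, C7-C4 and O2-C9, and no bond has to be broken outright: the other drawn changes are losses of bond order. The triple bond C7-N5 drops to a double bond, and the double bond C4-C9 drops to a single bond.

One partner is a nitrile oxide. C7 carries the chlorine and is triple-bonded to N5, which bears a formal positive charge, and N5 is bonded to O2, which bears a formal negative charge. The other partner is a fluorinated quinone: a six-membered ring with two carbonyl groups at opposite ring positions and two carbon-carbon double bonds between them. One of these is C4-C9, where C4 carries hydrogen, C9 carries fluorine, and each stands next to a carbonyl carbon. The other double bond of the ring stays in the product as drawn, and so do both carbonyl groups and the carbon-chlorine bond.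

The ends pair off in one way as drawn: the carbon end C7 joins C4, the hydrogen-bearing carbon, and the oxygen end O2 joins C9, the fluorine-bearing carbon. Three atoms of one partner and two of the other thus make a new ring. In the product this is a five-membered ring of O2, N5, C7, C4 and C9, fused to the six-membered ring along C4-C9. C7 keeps its chlorine, and N5 and O2 carry no formal charge in the product. C9 bears fluorine, O2, C4 and a carbonyl carbon; C4 bears hydrogen, C7, C9 and a carbonyl carbon; both are stereocentres as drawn. The drawn equation is a single reaction step, and at its saddle point C7, N5, O2, C9 and C4 form a ring of five atoms.

Each number in a solvent rests on single points at the gas-phase geometries, in electronic energy at B3LYP-D3(BJ)/def2-SVP, and is set against the gas phase; the barrier is counted from the complex of the two partners; up to 0.5 kcal/mol counts as about the same. In the calculation this addition has a barrier of 9.8 kcal/mol in the gas phase. In the conductor-like model acetonitrile raises the barrier by 0.3 kcal/mol and toluene raises it by 0.2 kcal/mol: both count as about the same as in the gas phase. In SMD acetonitrile leaves the barrier unchanged to the tenth of a kcal/mol and toluene raises it by 0.3 kcal/mol: both count as about the same as in the gas phase. For each solvent the two continuum models, the conductor-like one and SMD, give barriers within 0.5 kcal/mol of each other. The charges are IAO charges. The labelled atoms are C7, N5 and O2 of the nitrile oxide and the ring carbons C4 and C9 of the quinone, and at them C7-C4 and O2-C9 form, C7-N5 drops to a double bond and C4-C9 drops to a single bond. The labelled atoms bear 0.21 e less charge, whatever its sign, at the transition state than at the reactant end of the path. Of every 100 steps computed alike whose labelled atoms bear over 0.10 e less charge, signs aside, at the transition state, acetonitrile in the conductor-like model lowers the barrier in 31, leaves it about the same in 36 and raises it in 33: this step is one of the 36 with about the same barrier; in SMD acetonitrile leaves this step's barrier about the same.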